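Question: how does the ring closure of `O=CO` with `C/C=C\N` to `CC1OC(O)C1N` run along its path, where does the transition state lie, and how high is the barrier?

Start with the structures as drawn. In `O[CH:9]=[O:5]` the carbon C9 carries a hydroxyl group and a hydrogen and is doubly bonded to O5. In `C/[CH:6]=[CH:7]\N` the double bond joins C6 and C7. C6 carries a methyl group, and C7 carries an amino group. The product `C[CH:6]1[O:5][CH:9](O)[CH:7]1N` is a ring of four atoms, made of C6, O5, C9 and C7. To get there, C7-C9 forms and C6-O5 forms. C7-C6 drops to a single bond, and C9-O5 drops to a single bond. The whole change is `O[CH:9]=[O:5].C/[CH:6]=[CH:7]\N>>C[CH:6]1[O:5][CH:9](O)[CH:7]1N`.

What would one expect from these structures alone? The forecaster reasoned that two closed-shell double bonds closing into a small ring should meet an orbital penalty, and it expected the barrier to be raised by that. The forecaster argued that the amino group should make C6 the nucleophilic end, so that joining C6 to O5 would pair the atoms the unfavourable way round. It thought that partial closure at C6-O5 would leave positive character on C7, which the neighbouring nitrogen could take up. The forecaster concluded that C6-O5 should therefore run ahead of C7-C9. No intermediate was expected between the partners and the ring, so the forecaster pictured one saddle and one stage. The forecaster judged that the transition state should sit midway.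

Now the path itself, from the reactant end. Two conventions come in at this place: what follows is electronic energy at B3LYP-D3(BJ)/def2-SVP in the gas phase wherever nothing else is named, with each barrier counted from the complex of the two partners, and the bond orders are of Wiberg's kind, in the IAO basis. The thing to look at near the start of the stretch is the separation of the two pairs of atoms that are to be joined: 5% into the stretch of the path in which the bonds change, the electronic energy at B3LYP-D3(BJ)/def2-SVP in the gas phase stands at 45.0 kcal/mol above the complex of the two partners; C7-C9 is 2.24 Å long (bond order 0.08), C6-O5 is 2.33 Å long (0.03).

Next comes the question of where the top of the path lies. In the calculation, the transition state comes at 45% of the stretch of the path in which the bonds change. The climb to it is a barrier in electronic energy above the complex of the two partners at B3LYP-D3(BJ)/def2-SVP in the gas phase that comes to 73.3 kcal/mol. On the same geometries, the second level has a barrier in electronic energy above the complex of the two partners at ωB97M-V/def2-TZVP//B3LYP-D3(BJ)/def2-SVP in the gas phase that comes to 68.5 kcal/mol. Concerning the height, the blind forecast of 40.0 kcal/mol for the barrier in electronic energy above the complex of the two partners at B3LYP-D3(BJ)/def2-SVP in the gas phase came out 33.3 kcal/mol too low. The blind forecast that the transition state would be central holds: judged by how far the bond changes have come, the transition state is central.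

Beyond the top, the same two contacts are again what to look at, now on the product side: 77% into the stretch of the path in which the bonds change, the electronic energy at B3LYP-D3(BJ)/def2-SVP in the gas phase stands at 51.6 kcal/mol above the complex of the two partners; C7-C9 is 1.65 Å long (bond order 0.87), C6-O5 is 1.82 Å long (0.73).

How do the two new bonds share the stretch? For the carbon-carbon contact, C7-C9 is half changed at 43% of the stretch of the path in which the bonds change; for the carbon-oxygen contact, C6-O5 is half changed at 54% of that stretch. As to the sequence, the blind forecast that C6-O5 would change before C7-C9 along the path has the numbers leaning against it: they put C7-C9 ahead, though not by enough on every measure for a firm call. On the number of stages, the forecast that the path would run in one stage holds: along the path the bonds change in one stage.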